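Which bonds have to be made and broken in `CC(=O)[C:2]1=[CH:3][CH2:4]N(C)[CH2:8]1>>CC(=O)[c:2]1[cH:3][cH:4]n(C)[cH:8]1.[H][H]`? H4-H8 forms, and H4-C4 and C8-H8 break.

As drawn, from left to right, this step is a loss of dihydrogen from a five-membered ring (a 1,4-elimination across the ring).

What does the reactant carry at these atoms? `CC(=O)[C:2]1=[CH:3][CH2:4]N(C)[CH2:8]1` is a five-membered ring of C2, C3, C4, the ring nitrogen and C8, with a double bond at C3-C2. C4 and C8 are methylene carbons, both bonded to the nitrogen, which carries a methyl group. C4 bears H4 and C8 bears H8; C8 is bonded to C2, which carries an acetyl group.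

What is new in the product? `CC(=O)[c:2]1[cH:3][cH:4]n(C)[cH:8]1` is a pyrrole ring. C4-C3 rises to a double bond, C2-C8 rises to a double bond, and C3-C2 drops to a single bond. C4 and C8 now bear one hydrogen each, and H4 and H8 leave as `[H][H]`.

Geometries from B3LYP-D3(BJ)/def2-SVP; on them electronic energies in the gas phase, barriers from the reactant at its lowest located minimum.

-0.8 kcal/mol: by so much this step's barrier moves from M06-2X/def2-TZVP, 48.0 kcal/mol, to ωB97M-V/def2-TZVP, 47.2 kcal/mol.

In its class the 266 steps computed alike have a median move of -1.1 kcal/mol; the middle eight tenths reach from -1.7 kcal/mol to -0.9 kcal/mol: this step lies over the upper end of that span.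

The ωB97M-V/def2-TZVP barrier of a next step computed alike is estimated from its M06-2X/def2-TZVP barrier by adding the class's median, and 0.6 kcal/mol is the allowance: eight of ten or more of the counted steps lay inside.

By themselves this step's two barriers differ by 0.8 kcal/mol; the class's median added gives a sum of 46.9 kcal/mol, 0.3 kcal/mol away: within the allowance; the allowance is the greater distance from the median to an end of the span, so a step past the end nearer the median may still lie within it.

This step is one of the 266 steps counted.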